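`C[N:2]=[N+:9]=[N-:3].C[C:5]([N+](=O)[O-])=[CH2:1]>>C[N:2]1[N:9]=[N:3][C@:5](C)([N+](=O)[O-])[CH2:1]1`

`N#Cc1cccc([N:2]=[N+:9]=[N-:3])c1.C[C:5]([N+](=O)[O-])=[CH2:1]>>C[C@:5]1([N+](=O)[O-])[N:3]=[N:9][N:2](c2cccc(C#N)c2)[CH2:1]1`

One class holds both reactions shown: taken from left to right as drawn, either one is a 1,3-dipolar cycloaddition of an azide to an alkene.

The methyl member and the 3-cyanophenyl member start from the same alkene, whose methylene end is C1 and whose other carbon, C5, carries a methyl group and a nitro group. On the left-hand side of each reaction stand two separate molecules: that alkene and an organic azide, a chain of three nitrogens running N2, N9, N3, with a plus charge drawn on N9 and a minus charge on N3. On the right-hand side stands one molecule, built around a five-membered ring of N2, N9, N3, C5 and C1. That ring has two bonds that the left-hand side lacks, N2-C1 and N3-C5. The double bond C1-C5 drops to a single bond, and the double bond N2-N9 drops to a single bond. The charges drawn on N9 and N3 on the left are gone on the right.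

The one group that differs sits on N2. In the methyl member, N2 carries a methyl group. In the 3-cyanophenyl member, N2 carries a 3-cyanophenyl group, a benzene ring bonded to N2 through one ring carbon, with the cyano group meta to that carbon. On both sides of each reaction, the changed group stands directly on N2, an atom whose bonds change, and the cyano group stands out on the benzene ring, away from those atoms.

Reaction energies are ranked with their signs, the more negative being the lower, and not ranked at 1.0 kcal/mol or less apart; for both members the reaction energy is taken between the separate, relaxed molecules of the two sides, right-hand side less left-hand side; neither the kind of energy nor the medium changes: each number is an electronic reaction energy in the gas phase; the four numbers rest on the structures optimised at B3LYP-D3(BJ)/def2-SVP.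

At B3LYP/def2-SVP the methyl member shows a reaction energy of -22.1 kcal/mol, the 3-cyanophenyl member one of -20.2 kcal/mol; the two differ by 1.9 kcal/mol, with the methyl member the lower.

Taken at B3LYP-D3(BJ)/def2-SVP, the reaction energy is -28.2 kcal/mol in the methyl member's case and -27.2 kcal/mol in the 3-cyanophenyl member's: too close to call, the difference being 1.0 kcal/mol.

Subtracting the methyl member's reaction energy from the 3-cyanophenyl member's gives the energy of a formal exchange: the 3-cyanophenyl member's reaction forwards, the methyl member's backwards.

The shifts from B3LYP/def2-SVP to B3LYP-D3(BJ)/def2-SVP are -6.1 kcal/mol (the methyl member) and -7.0 kcal/mol (the 3-cyanophenyl member): the difference goes from +1.9 kcal/mol to +1.0 kcal/mol, a change of 0.9 kcal/mol.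

For this class the count runs over 837 pairs, which draw on 758 reactions: the median sizes are 7.1 kcal/mol for the shift of a reaction energy and 0.6 kcal/mol for the change of a difference; in eight pairs out of ten the change stays at 1.2 kcal/mol or less; of 578 pairs with a lower member at B3LYP/def2-SVP, that member is still the lower at B3LYP-D3(BJ)/def2-SVP in 501, the other one in none, and the call is too close in 77; this pair is one of the pairs counted for the class.

Given a further pair from this class, estimate the difference at B3LYP-D3(BJ)/def2-SVP by the one at B3LYP/def2-SVP; eight times out of ten the two lie within 1.2 kcal/mol; the lower member stays the lower in 501 of 578 pairs that can be ranked; single reaction energies are shifted at least twice as much, 7.1 kcal/mol against 0.6 kcal/mol in the median; the counts compare one setting with the other and give no verdict on either level.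

Carried over unchanged, this pair's difference would be off by 0.9 kcal/mol, within the 1.2 kcal/mol allowed; and a ranking is possible at B3LYP/def2-SVP (the methyl member lower) but not at B3LYP-D3(BJ)/def2-SVP.

How often such an estimate holds was counted on some computed cases of the class; for further cases it may hold less often.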